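On the left of `C[C@@H:1]1[CH:9]=[C:3](c2ccccc2)[O:7]1>>C/[CH:1]=[CH:9]/[C:3](c1ccccc1)=[O:7]`, a methyl group sits on C1 and a phenyl group sits on C3. The step drawn here, read from left to right, is a four-electron ring opening of a 2H-oxete.

Take the left-hand molecule, `C[C@@H:1]1[CH:9]=[C:3](c2ccccc2)[O:7]1`, atom by atom. Its ring has four members: C1 is bonded to C9, C9 to C3, C3 to O7, and O7 back to C1. C1 is the one saturated carbon of the ring. It carries the methyl group and one hydrogen beside its two ring bonds, and as drawn it is a stereocentre. C9 carries one hydrogen and is joined to C3 by the one double bond in the ring. C3 carries the phenyl group directly, and it is also bonded to O7. O7 has two single bonds, one to C3 and one to C1, and it carries nothing else. The oxygen therefore bridges the saturated carbon and one end of the ring double bond.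

One bond breaks: O7-C1, and with it the ring is gone. No bond forms between atoms that were unconnected on the left. The remaining changes lie along the chain that is left, from O7 through C3 and C9 to C1. O7-C3 rises to a double bond. C3-C9 drops to a single bond. C9-C1 rises to a double bond.

What is new in `C/[CH:1]=[CH:9]/[C:3](=[O:7])c1ccccc1` is an open chain with two double bonds. O7 is now the ketone oxygen on C3, which still bears the phenyl group. C1 and C9 now form a carbon-carbon double bond, trans as drawn, with the methyl group on C1 and the ketone carbon C3 on C9.

B3LYP-D3(BJ)/def2-SVP for energies, geometries and harmonic frequencies alike, an ideal gas at 298.15 K and 1 atm; in this class one molecule passes through the saddle point, and barriers count from the reactant at its lowest located minimum. The Gibbs free energy of activation is the electronic barrier plus the changes in zero-point energy and thermal enthalpy, plus the entropy term, which is minus the temperature times the change in entropy. The barrier goes from 23.0 kcal/mol in electronic energy to 20.7 kcal/mol in free energy: by -2.3 kcal/mol. By itself the entropy term is -0.6 kcal/mol: on one molecule's way to the saddle point, translation and nearly all rotation stay as they were. 212 reactions of the class are counted: their median correction is -1.9 kcal/mol, and four of five run from -2.6 kcal/mol to -1.0 kcal/mol; here it lies inside that range. Among these reactions a correction of -1.9 kcal/mol brought the electronic barrier to the one in free energy, within a margin of 0.9 kcal/mol, in at least four cases in five. 23.0 kcal/mol less 1.9 kcal/mol leaves 21.1 kcal/mol; computed: 20.7 kcal/mol; the gap, 0.4 kcal/mol, lies inside the margin.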